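What is the barrier of the step `COC(OC)[C:5]1=[CH:1][C@H:4](OC)[C:8]1=O>>COC(OC)[C:5](/[CH:1]=[CH:4]\OC)=[C:8]=O`, and what does that one word cover?

The ring of the reactant has four atoms. C4 bears a methoxy group and a hydrogen, C5 bears a dimethoxymethyl group, C1 bears one hydrogen, and C8 is the carbonyl carbon. Between the two drawings, C8-C4 breaks, C8-C5 rises to a double bond, C1-C4 rises to a double bond, and C5-C1 drops to a single bond. In the product, the methoxy group on C4 stands cis to C5.

The step drawn here, read from left to right, is an electrocyclic ring opening of a cyclobutenone to a vinylketene.

The forecaster reasoned that the methoxy group on C4 would control the barrier. The forecaster argued that a lone-pair donor on the breaking carbon would help the opening only by rotating outward. The forecaster inferred inward rotation from the cis product. It expected repulsion between the oxygen lone pair and the filled orbital of the breaking bond. The barrier should then stand above what an outward-rotating donor would give, at or somewhat above that of the parent ring. As to the energy of the whole step, the forecaster reasoned that opening the ring and gaining a conjugated ketene would only partly repay the lost carbon-carbon bond and the change from ketone to ketene. It expected the step to end uphill in electronic energy.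

For all that comes next, barriers are counted from the reactant at its lowest located minimum; unless something else is named they are given in electronic energy, in the gas phase, at ωB97M-V/def2-TZVP//B3LYP-D3(BJ)/def2-SVP. The calculation gives a barrier of 37.1 kcal/mol in electronic energy above the reactant at its lowest located minimum at ωB97M-V/def2-TZVP//B3LYP-D3(BJ)/def2-SVP in the gas phase. The blind forecast of 32.0 kcal/mol for the barrier in electronic energy above the reactant at its lowest located minimum at ωB97M-V/def2-TZVP//B3LYP-D3(BJ)/def2-SVP in the gas phase came out 5.1 kcal/mol too low.

Zero-point energy is the first addition, and the saddle point then has a barrier of 35.6 kcal/mol in electronic energy with zero-point energy above the reactant at its lowest located minimum at ωB97M-V/def2-TZVP//B3LYP-D3(BJ)/def2-SVP in the gas phase. Enthalpy is the next kind, with a barrier of 35.6 kcal/mol in enthalpy above the reactant at its lowest located minimum at ωB97M-V/def2-TZVP//B3LYP-D3(BJ)/def2-SVP in the gas phase. Free energy brings a barrier of 35.3 kcal/mol in free energy (harmonic, 1 atm) above the reactant at its lowest located minimum at ωB97M-V/def2-TZVP//B3LYP-D3(BJ)/def2-SVP in the gas phase.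

Grimme's treatment of low modes gives each vibration an entropy between that of a harmonic oscillator and that of a free rotor, closer to the rotor the softer the vibration, while zero-point energy and enthalpy stay harmonic. With that treatment the computed result is a barrier of 35.5 kcal/mol in free energy (low modes after Grimme, 1 atm) above the reactant at its lowest located minimum at ωB97M-V/def2-TZVP//B3LYP-D3(BJ)/def2-SVP in the gas phase. The standard state comes last, and it brings a barrier of 35.3 kcal/mol in free energy (harmonic, 1 M) above the reactant at its lowest located minimum at ωB97M-V/def2-TZVP//B3LYP-D3(BJ)/def2-SVP in the gas phase beside a barrier of 35.5 kcal/mol in free energy (low modes after Grimme, 1 M) above the reactant at its lowest located minimum at ωB97M-V/def2-TZVP//B3LYP-D3(BJ)/def2-SVP in the gas phase.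

The zero of the count can also move to the end of the path itself, which gives a barrier of 36.3 kcal/mol in electronic energy above the minimum at the reactant end of the path at ωB97M-V/def2-TZVP//B3LYP-D3(BJ)/def2-SVP in the gas phase.

The path has a reaction energy of -3.5 kcal/mol in electronic energy between the minima at the two ends of the path at ωB97M-V/def2-TZVP//B3LYP-D3(BJ)/def2-SVP in the gas phase. It also has a reaction energy of -7.6 kcal/mol in electronic energy between the minima at the two ends of the path at B3LYP-D3(BJ)/def2-SVP in the gas phase. The step has a reaction energy of -3.7 kcal/mol in electronic energy between the separate, relaxed molecules of the two sides at ωB97M-V/def2-TZVP//B3LYP-D3(BJ)/def2-SVP in the gas phase. The blind forecast of 5.0 kcal/mol for the reaction energy in electronic energy between the separate, relaxed molecules of the two sides at ωB97M-V/def2-TZVP//B3LYP-D3(BJ)/def2-SVP in the gas phase came out 8.7 kcal/mol too high.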